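The step is `[Au+:4]<-1(<-[C:5]2N(c3c(cccc3C(C)C)C(C)C)C=CN2c2c(C(C)C)cccc2C(C)C)<-[C:2](C)#[C:1]1c1cn(C[C@@]2(C[C@@H]2CO)CO)c(nc1[NH2:3])=O>>[Au:4](<-[C:5]1N(c2c(cccc2C(C)C)C(C)C)C=CN1c1c(C(C)C)cccc1C(C)C)[C:1]1=[C:2](C)[NH2+:3]c2nc(=O)n(cc12)C[C@]1([C@@H](CO)C1)CO`. Begin at the hydroxymethyl group on the cyclopropane ring; the neighbouring ring carbon carries a second hydroxymethyl group and a methylene, and that methylene leads to a ring nitrogen of the pyrimidinone. Around this ring come the carbonyl carbon, a further ring nitrogen and the carbon bearing the amino nitrogen N3; the next ring carbon bears the alkyne, with C1 on the ring and the methyl group on C2. Au4 holds C1 and C2 side-on. The origin of energies and structures is OrbMol v2, which is a neural network potential. In the starting complex Au4 holds a bis(diisopropylphenyl) imidazolylidene carbene. By the drawing, C2-N3 forms while Au4-C2 breaks. What happens here is the closure of a five-membered ring by a neighbouring heteroatom on a gold-bound alkyne. The system bears a single positive charge in all, and the counterion was left out. This is a single step of the cycle, from a complex treated as already formed. In the end form C1 stays on Au4, and N3 and C2 sit in a new ring fused to the pyrimidinone.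

The forecaster had the structures, the type of step, the method and a remark on the start, and no number. The forecaster took the carbene as a strong donor that left gold a moderate activator of the alkyne yet stabilised the vinyl gold to come, with its aryl wings held far from the reacting edge by the linear geometry. The forecaster judged N3 a poor nucleophile, its lone pair delocalised into the pyrimidinone ring, and reasoned that attack gave up that conjugation to leave a tetrahedral ammonium nitrogen on an electron-poor ring. The forecaster also judged the closure strained, reasoning that N3 had to reach across to C2 and its methyl group on a rigid frame and, mistakenly, that it had to leave the ring plane; N3 can in fact stay in that plane while the amino group twists to point its lone pair at C2. The forecaster expected gold to slip toward a firm sigma bond at C1 and the positive charge to move onto an acidic ammonium with no base nearby to take it up. The forecaster therefore judged the step uphill, with a substantial barrier, and took an uphill step to imply a fairly late saddle point.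

Turn now to the calculation. OrbMol v2 aims to copy ωB97M-V/def2-TZVPD; a small network trained at that level on similar steps corrected the electronic energies. The electronic energies hold no zero-point energy. Gas-phase electronic energy is meant, measured from the first minimum. The step has a 21.5 kcal/mol barrier. A single starting conformer lies behind the barrier. For the barrier the forecast was 22.0 kcal/mol, 0.5 kcal/mol too high. Counted from the start, the final form is 3.9 kcal/mol higher. The guess of 10.0 kcal/mol for end minus start proved 6.1 kcal/mol too high. Au4-C1 moves from 2.31 Å in the reactant form to 2.07 Å at the saddle and to 2.04 Å in the product form. C1-C2 moves from 1.23 Å in the reactant form to 1.27 Å in the transition structure and to 1.34 Å in the product form. The angle Au4-C1-C2 runs from 69° in the reactant form to 108° in the transition structure and to 127° in the product form. At the transition state the angle C5-Au4-C1 is 177°, in the product form 178°. In the reactant form Au4-C5 is 2.03 Å, at the saddle point 2.03 Å, in the product form 2.04 Å. C2-N3 goes from 2.21 Å in the transition state to 1.53 Å in the product form. The forecast of 1.85 Å for C2-N3 in the transition structure ended up 0.36 Å too short. Au4-C2 is 2.20 Å in the reactant form, 2.75 Å in the transition state and 3.04 Å in the product form. For Au4-C2 at the saddle point the guess, 2.75 Å, equals what was computed.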